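The bonds to be made and broken can be read from the two sides of the step as drawn: `C/[CH:9]=[CH:2]/[CH:6]=[CH:3]\[C:5](Cl)=[C:8]=O>>C[C@H:9]1[CH:2]=[CH:6][CH:3]=[C:5](Cl)[C:8]1=O`. As drawn, from left to right, this step is a six-electron ring closure of a dienylketene to a cyclohexa-2,4-dienone. On the left stands an open chain, `C/[CH:9]=[CH:2]/[CH:6]=[CH:3]\[C:5](Cl)=[C:8]=O`, with a ketene unit at one end and a methyl group at the other. On the right stands a cyclic ketone, `C[C@H:9]1[CH:2]=[CH:6][CH:3]=[C:5](Cl)[C:8]1=O`, whose ring holds six carbon atoms. The one new bond is C8-C9, which links the ketene carbon C8 to the methyl-bearing carbon C9. No pair of bonded atoms comes apart; what is gone is three double bonds. C2-C9 drops to a single bond, C3-C6 drops to a single bond, and C8-C5 drops to a single bond. C6-C2 rises to a double bond, and C5-C3 rises to a double bond. C9 carries the methyl group and one hydrogen, and the product is drawn with one configuration at this carbon. C8 carries the oxygen. Chlorine sits on C5. A reaction energy here is the product side's energy less the reactant side's, taken between the reactant and the product, each at its lowest located minimum; the level is B3LYP-D3(BJ)/def2-SVP in the gas phase, for geometries and harmonic frequencies too; throughout this class one molecule becomes another. A correction of +2.2 kcal/mol leads from this step's reaction energy of -30.8 kcal/mol in electronic energy to -28.6 kcal/mol with zero-point energy. Zero-point energy is what vibrations hold even at absolute zero; as many molecules leave as entered, and what changes is how stiff the vibrations are. Over all 14,077 computed steps in which one molecule becomes another, whatever their class, none larger than 26 non-hydrogen atoms, the middle one of the corrections is 0.0 kcal/mol; four in five stay between -0.9 kcal/mol and +1.8 kcal/mol; where no class is known, nothing is added to the electronic reaction energy; keep a margin of 1.8 kcal/mol. In this class by itself 127 steps are counted: a median correction of +1.8 kcal/mol, with four in five from +1.6 kcal/mol to +2.3 kcal/mol; the step told here stands inside that range. To estimate the reaction energy with zero-point energy of a further step of this class, add 1.8 kcal/mol to its electronic reaction energy and allow 0.5 kcal/mol (how far that range reaches from its median); both margins are on the correction between the two kinds of energy, neither on the level's own error. This step by the coarser rule: -30.8 kcal/mol unchanged, against -28.6 kcal/mol from the calculation, a gap of 2.2 kcal/mol, outside that rule's margin of 1.8 kcal/mol. By the class's median, -30.8 kcal/mol plus 1.8 kcal/mol, the estimate for this step is -29.0 kcal/mol: a gap of 0.4 kcal/mol to the computed -28.6 kcal/mol, inside the class's margin of 0.5 kcal/mol; here the class's rule comes nearer.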